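The bonds come first, and the step under examination is this one: `[Rh+2:1]<-1<-2<-3<-4(<-[cH]5[cH]4[cH]1[cH-]3[cH]52)([O:3]C(=[O:2])C(C)(C)C)<-[n:6]1c(-c2ccc(C)c[cH:4]2)c(-c2ccc(C)cc2)nc(c1)C(NCCO)=O>>[Rh+2:1]<-1<-2<-3<-45(<-[O:3]=C([OH:2])C(C)(C)C)(<-[n:6]6c(c(-c7ccc(C)cc7)nc(C(NCCO)=O)c6)-c6[c:4]5cc(C)cc6)<-[cH]5[cH-]4[cH]1[cH]3[cH]25`. In the drawing Rh1-C4 and H4-O2 form while C4-H4 breaks. The origin of both energies and geometries is OrbMol v2, a neural network potential. In the starting complex Rh1 carries cyclopentadienyl and pivalate. A third partner sits on the metal: N6, a nitrogen of a six-membered pyrazine ring. The ring carbon beside N6 carries a methylphenyl group, and C4 is an ortho carbon of that group, with H4 as its hydrogen. The pyrazine also bears a second methylphenyl group and an amide ending in a hydroxyethyl chain, and neither takes part in the change of bonds. The carboxylate touches the metal through O3, while O2 stands as its carbonyl oxygen. As drawn, the step is a metalation of an aromatic carbon by rhodium, with the proton passed to a bound carboxylate. In the final drawing Rh1, N6, two carbons and C4 make a five-membered ring, and the pivalate has become pivalic acid, held by O3, now its carbonyl oxygen, with O2 as the hydroxyl oxygen.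

The drawing leaves several questions open. Where does C4 stand before anything moves? At the start C4 is within reach of Rh1, a contact that is not drawn. Rh1-C4 goes from 2.49 Å through 2.19 Å at the top to 2.02 Å. How far has the hydrogen travelled at the top? C4-H4 is 1.09 Å at the outset and 1.29 Å at the top, and H4-O2 is 1.38 Å at the top and 0.98 Å at the finish. The angle C4-H4-O2 measures 163° at the top. How does the carboxylate stay attached to the metal along the way? Rh1-O3 is 2.02 Å at the outset, 2.06 Å at the top and 2.14 Å at the finish. The angle O3-Rh1-C4 is 101° at the top. What does the pyrazine nitrogen do meanwhile? At the top Rh1-N6 measures 2.08 Å; it is 2.08 Å at the outset and 2.07 Å at the finish. The angle N6-Rh1-C4 moves from 78° at the top to 79° at the finish.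

What does the passage cost, and where does it end? OrbMol v2 was fitted to ωB97M-V/def2-TZVPD; a small network taught at that level on like steps corrected its electronic energies. The whole is a singly charged cation, taken without a counterion. The zero is the starting form, in gas-phase electronic energy. The step passes over a barrier that comes to 4.7 kcal/mol. The barrier comes from a single starting conformer. Counted from the start, the final form is 13.7 kcal/mol lower. That leaves 18.4 kcal/mol for the reverse step.

Three limits belong to any complete answer. The electronic energies contain no zero-point energy, while a hydrogen moves in this step. The start is the form with one arm of the carboxylate free, and the cost of reaching it from the chelate is not counted. Only this one step of the cycle was computed.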